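Start with the drawing, and look at what sits around the reacting atoms: `O=C1C(CC[C@@]2(C)[C@@H]3CC(C=C([C@]3(CC[C@H]2[CH2:7]OS(C)(=O)=O)C)C)=O)=CCO1.c1cccc2c1C([N:9]([O:5])C2=O)=O>>O=S(C)(=O)O[CH:7][C@@H]1CC[C@@]2(C)[C@H]([C@]1(C)CCC1C(OCC=1)=O)CC(C=C2C)=O.[OH:5][N:9]1C(=O)c2c(cccc2)C1=O`. What do you see on C7? It is a methylene carbon carrying two hydrogens, H7 among them. It also carries the oxygen of a methanesulfonate ester, and its remaining neighbour is a ring carbon of the substrate. And on the other partner? O5 is the oxyl oxygen, bonded to N9, and N9 sits between the two carbonyl groups of the phthalimide. The enone ring and the unsaturated lactone on the side chain are drawn the same on both sides.

Which bonds have to change? C7-H7 breaks and H7-O5 forms. On the product side, C7 is a radical carbon with one hydrogen and its ester oxygen, and O5 is a hydroxyl oxygen on N9. As drawn, the step is a hydrogen atom transfer to the phthalimide N-oxyl radical.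

So you have two questions to carry forward. What does it cost to take H7 from a carbon bearing that oxygen, and where does the step finish?

Look at the transition state next. How long are C7-H7 and H7-O5 there? The computed structure has lengths of 1.23 Å for H7-O5 and 1.31 Å for C7-H7 in the transition structure. Set those beside the intact bonds: you have C7-H7 of length 1.09 Å at the path's reactant end and H7-O5 measuring 0.98 Å in the path's last minimum. What about N9-O5, drawn as a single bond on both sides? The calculation returns N9-O5 measuring 1.25 Å in the path's first minimum, N9-O5 measuring 1.33 Å in the transition structure and N9-O5 measuring 1.37 Å in the path's last minimum.

Now the energies. For these, take the setting: gas-phase free energy (1 atm, 298 K, Grimme's treatment of low modes), with barriers counted from the complex of both partners. The geometries and energies were taken from OrbMol v2, a neural network potential. The potential was trained to match ωB97M-V/def2-TZVPD. Electronic energies were corrected by a small network trained on like steps at the potential's target DFT level. How large is the barrier, then? In the calculation, the step has an activation barrier of 25.6 kcal/mol. And where does it finish? The computed step carries an energy of reaction of 13.0 kcal/mol, from the first minimum to the last, where the products remain together as one complex. The barrier is counted from one conformer and arrangement of the partners, and a lower one may exist. The drawing leaves out a hydrogen bond from the former H7 to an ester oxygen, present at the end. The correction enters the electronic energy only, and the thermal terms are the potential's own.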